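Of the two new bonds to the triple bond, which has come further by the time the system reaches the saddle point? The step as drawn is `CC(C)(C1CC1)[C:8]#[CH:4].C1CO[BH:3]O1>>CC(C)(C1CC1)[C:8](=[CH2:4])[B:3]1OCCO1`. The step drawn here, read from left to right, is a hydroboration of an alkyne by a free monomeric borane, boron and hydrogen adding to one side over four centres. Partner A is `[CH:4]#[C:8]C(C)(C)C1CC1`, which bears C4 and C8, and partner B is `[BH:3]1OCCO1`, which bears B3 and H3.

Start with what the drawing shows. In partner A, C4 is the terminal carbon and still carries its hydrogen. C8 is the inner alkyne carbon, joined to a carbon that bears two methyl groups and a cyclopropyl ring. Partner B is a five-membered ring of boron, two oxygens and two carbons. B3 carries H3 and has the two ring oxygens as neighbours. Two bonds form, C8-B3 and C4-H3, and one breaks, B3-H3. In the product, boron stands on the inner carbon, the new hydrogen stands on the terminal carbon, and the triple bond has become a double bond.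

Three things have to be known. Does an intermediate stand between the two sides? How far has each bond travelled at the saddle point? What does the passage cost? On the first question, along the path the bonds change in one stage.

Now the geometry. The optimised saddle point has lengths of 1.78 Å for C8-B3 and 1.71 Å for C4-H3 and 1.27 Å for B3-H3 at the transition state. For comparison, the path ends with C8-B3 measuring 1.57 Å at the product end of the path and C4-H3 measuring 1.09 Å. It starts with B3-H3 measuring 1.20 Å at the reactant end of the path.

Lengths alone leave the progress of each bond open, and a common measure is needed. Bond orders are Wiberg bond orders in the IAO basis and charges are IAO charges, at B3LYP-D3(BJ)/def2-SVP. At the transition state, C8-B3 is further along than C4-H3: the bond order of C4-H3 at the transition state, 0.16, is smaller than that of C8-B3, 0.52. What of the bond that breaks? B3-H3 stands at 30% of its change in bond order at the transition state. And where does the saddle point lie between the two ends? The three forming and breaking bonds have made 33% of their change in bond order on average, and the transition state is early.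

Which partner gives electrons on the way there? Partner A has given up 0.22 e of charge at the transition state, and partner B has taken up 0.22 e of charge at the transition state.

That leaves the cost. Energies are given in free energy (harmonic, 1 M) at ωB97M-V/def2-TZVP//B3LYP-D3(BJ)/def2-SVP in the gas phase and a barrier is counted from the separated molecules, unless something else is named. The calculation gives a barrier of 45.1 kcal/mol above the separated molecules, in free energy (harmonic, 1 M) at ωB97M-V/def2-TZVP//B3LYP-D3(BJ)/def2-SVP in the gas phase. Which partner pays for being bent into shape, in electronic energy? The electronic distortion energy of partner B at B3LYP-D3(BJ)/def2-SVP in the gas phase, 30.1 kcal/mol, is larger than that of partner A, 9.6 kcal/mol. The full balance runs as follows: the 9.6 kcal/mol of electronic energy to distort partner A, the 30.1 kcal/mol of electronic energy to distort partner B and the electronic interaction energy of -10.0 kcal/mol between them add up to the barrier of 29.7 kcal/mol in electronic energy above the separated molecules at B3LYP-D3(BJ)/def2-SVP in the gas phase.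

Where does the step end? The two sides are separated by a reaction energy of -31.0 kcal/mol between the separate, relaxed molecules of the two sides, in free energy (harmonic, 1 M) at ωB97M-V/def2-TZVP//B3LYP-D3(BJ)/def2-SVP in the gas phase.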